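`C[Si](C)(C)C/[CH:8]=[CH:4]/[CH2:1][O:7][CH:9]=[CH2:3]`

The one substituent among the reacting atoms is a trimethylsilylmethyl group, and it sits on C8. Its methylene carbon joins C8 to silicon, which carries three methyl groups. Of the other reacting atoms, C4 and C9 each carry one hydrogen, C1 and C3 each carry two, and O7 carries none. The reactant, `C[Si](C)(C)C/[CH:8]=[CH:4]/[CH2:1][O:7][CH:9]=[CH2:3]`, is an ether. Its oxygen, O7, joins two carbon chains. On one side stands C9, double-bonded to the terminal methylene C3. On the other side stands the methylene C1, attached to C4, and C4 is double-bonded to C8. This second double bond is drawn trans.

The six atoms that react, in the ring sequence C3, C9, O7, C1, C4, C8, form a chair-shaped ring at the transition state. Between the two alkene ends, the new carbon-carbon bond C3-C8 forms, and O7-C1 breaks in the same step. Within the ring, C9-O7 rises to a double bond, C1-C4 rises to a double bond, C3-C9 drops to a single bond, and C4-C8 drops to a single bond.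

The product, `[CH2:1]=[CH:4][C@@H:8]([CH2:3][CH:9]=[O:7])C[Si](C)(C)C`, is an aldehyde that also has a terminal alkene. O7 is now the carbonyl oxygen on C9, and C3 is a methylene between C9 and C8. C1 is the terminal methylene of a vinyl group whose other carbon, C4, is attached to C8. The trimethylsilylmethyl group stays on C8, with silicon and its three methyl groups as they were in the reactant. C8 now holds four different groups: a hydrogen, the vinyl group, the trimethylsilylmethyl group, and the methylene C3 with its aldehyde. It is therefore a stereocentre, drawn with one configuration.

As drawn, this reaction is a Claisen-type [3,3]-sigmatropic rearrangement of an allyl vinyl or allyl aryl ether, sulfide or amine; a card of that class is counted over 55 such reactions that we have computed ourselves, each with a path that joins its two ends; all of them are computed here along the path that passes through a chair-shaped saddle point, start from a 6-substituted allyl vinyl ether, and vary in the (E) group on the end carbon of the allyl part. A barrier counts from the minimum at the reactant end of the path; all energies are electronic, at ωB97M-V/def2-TZVP//B3LYP-D3(BJ)/def2-SVP in the gas phase. The card's median barrier is 31.7 kcal/mol, and eight of ten of its barriers lie between 31.0 kcal/mol and 32.4 kcal/mol. How far such an estimate carries, the members show: left out in turn and given the median of the others, they are missed by 0.4 kcal/mol on the mean; for 100% of them the estimate lies within two kcal/mol. Made without this reaction, the estimate is 31.7 kcal/mol. Calculated, the barrier is 31.0 kcal/mol. Against the card's middle eight tenths this barrier lies at the span's lower edge. The estimate is 0.7 kcal/mol too high; this miss is about as large as the card's mean error, 0.4 kcal/mol. At the saddle point, for C3-C8 eight of ten of the card's reactions have 2.33 Å to 2.39 Å, the card estimates 2.37 Å, and the calculation gives 2.37 Å; for O7-C1 eight of ten of the card's reactions have 1.92 Å to 2.02 Å, the card estimates 1.97 Å, and the calculation gives 1.97 Å. By how far its bonds have changed, this is a central transition state.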